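The question is what separates the two computed barriers of the step `F[C:5]([CH:3]=[CH2:6])=[CH2:9].CC1(C)CC(C)(C)[C:4]1=[S:2]>>CC1(C)CC(C)(C)[C:4]12[CH2:9][C:5](F)=[CH:3][CH2:6][S:2]2`, where this step stands among its like, and what allowance a next step needs. On the diene, a fluorine atom sits on the inner carbon C5, which also carries the methylene end C9; its neighbour C3 bears one hydrogen and the methylene end C6. The partner has sulfur S2 double-bonded to C4, a member of a four-membered carbocycle; a ring carbon with two methyl groups flanks C4 on each side, and a methylene carbon completes the ring. As drawn, from left to right, this step is a hetero-Diels-Alder reaction of a diene with a thiocarbonyl compound. Two bonds form: C9-C4 joins the methylene end next to the fluorine-bearing carbon to the thiocarbonyl carbon, and C6-S2 joins the other methylene end to sulfur. C4-S2 drops to a single bond, as do C9-C5 and C3-C6, and C5-C3 rises to a double bond. The product is a spiro compound, in which a new six-membered sulfur ring shares one carbon with the four-membered carbocycle. C4, the shared carbon, now bears S2 and C9 through single bonds. Both barriers are electronic energies in the gas phase, counted from the separated molecules, on geometries from B3LYP-D3(BJ)/def2-SVP. This step's barrier reads 13.2 kcal/mol at B3LYP-D3(BJ)/def2-SVP and 17.8 kcal/mol at B3LYP-D3(BJ)/def2-TZVP, a move by +4.6 kcal/mol. The moves of 148 steps computed alike in its class have the median +3.6 kcal/mol; eight of ten moves range from +2.6 kcal/mol to +4.5 kcal/mol: this step lies over the upper end of that span. The B3LYP-D3(BJ)/def2-TZVP barrier of a next step computed alike is estimated from its B3LYP-D3(BJ)/def2-SVP barrier by adding the class's median, and 1.0 kcal/mol is the allowance: it held in eight of ten or more of these steps. If nothing is added, this step's barrier at B3LYP-D3(BJ)/def2-SVP is 4.6 kcal/mol off the one at B3LYP-D3(BJ)/def2-TZVP; the sum with the median is 16.8 kcal/mol, 1.0 kcal/mol the distance left: within the allowance; the allowance is the longer of the span's two sides from the median, so a step beyond the end nearer the median can still lie within the allowance. This step is not among the 148 steps counted.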